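`CC(=O)[N-:4][N+:2](C)=[CH2:7].CO[C:6]#[CH:3]`

Which of the bonds C7-C3, N4-C6, C7-N2 and C3-C6 are made and which are reduced in order in `CC(=O)[N-:4][N+:2](C)=[CH2:7].CO[C:6]#[CH:3]>>CO[C:6]1=[CH:3][CH2:7][N:2](C)[N:4]1C(C)=O`, and how high is the barrier of the step?

As drawn, from left to right, this step is a 1,3-dipolar cycloaddition of an azomethine imine to an alkyne.

Two bonds form, C7-C3 and N4-C6, and no bond breaks. The other two changes are changes of order: C7-N2 drops to a single bond and C3-C6 drops to a double bond.

In the azomethine imine `CC(=O)[N-:4][N+:2](C)=[CH2:7]` the reacting atoms form a chain of three, with N4 joined to N2 and N2 joined to C7. N4 carries the formal negative charge and an acetyl group. N2 carries the formal positive charge and a methyl group, and it is double-bonded to C7, a methylene end with two hydrogens. The alkyne `CO[C:6]#[CH:3]` has two reacting atoms, joined by the triple bond. C6 bears a methoxy group and C3 bears one hydrogen. The two ends of the chain pair with the two ends of the alkyne: C7 with C3, the carbon that bears hydrogen, and N4 with C6, the carbon that bears the methoxy group.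

The product `CO[C:6]1=[CH:3][CH2:7][N:2](C)[N:4]1C(C)=O` holds a new ring of five atoms, in the sequence N4, N2, C7, C3, C6. The acetyl group on N4 and the methyl group on N2 stand outside this ring, and both nitrogens are formally neutral. C7 is now a ring methylene, and the double bond of the ring lies between C3, with its hydrogen, and C6, with its methoxy group.

Counted from the separated molecules; in this class two molecules meet at the saddle point; all at B3LYP-D3(BJ)/def2-SVP, geometries and harmonic frequencies too, as ideal gases at 298.15 K and 1 atm each. The Gibbs free energy of activation is the electronic barrier plus the changes in zero-point energy and thermal enthalpy, plus the entropy term, which is minus the temperature times the change in entropy. A correction of +13.7 kcal/mol leads from 5.3 kcal/mol in electronic energy to 19.0 kcal/mol in free energy. The entropy term alone comes to +13.2 kcal/mol: at the saddle point two molecules move as one unit, and free motion has turned into vibration. Four in five of 54 counted reactions of the class show a correction from +11.7 kcal/mol to +15.0 kcal/mol, median +13.2 kcal/mol; here it lies inside that range. Adding 13.2 kcal/mol to the electronic barrier of each of these reactions gave the one in free energy to within 1.8 kcal/mol in at least four cases in five: the margin to keep. For this reaction the sum is 18.5 kcal/mol, the computed barrier 19.0 kcal/mol: a gap of 0.5 kcal/mol, inside the margin.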